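Let us start with what the drawing shows. The reactant `C[c:1]1[o:6][cH:4][n:3][cH:5]1` is a five-membered ring. C1 bears the methyl group and is bonded to O6 on one side and to C5 on the other. C5 carries a hydrogen and is bonded to N3. C4 also carries a hydrogen and sits between N3 and O6. The product `C[C:1](=[O:6])[CH:5]1[N:3]=[CH:4]1` is a three-membered ring made of C5, N3 and C4, and on C5 hangs an acetyl group built from C1, O6 and the methyl group.

Now we read the changes off the two drawings. C4-O6 breaks, which opens the five-membered ring. C4-C5 forms, which closes the three-membered one. C1-O6 rises to a double bond, so O6 ends up as a carbonyl oxygen. C1-C5 drops to a single bond, and it becomes the link between the acetyl group and the small ring. At the saddle point four of the five labelled atoms form a ring, and one of the changing bonds lies outside it.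

The saddle point and the minima on both sides of it were optimised at B3LYP-D3(BJ)/def2-SVP in the gas phase; each other level is a single point on those structures. Two questions stand on the board. How high is the barrier for this ring contraction at each level? And by how much does the number differ once we leave the level of the geometries?

Before any energy, the convention: what follows is electronic energy at B3LYP-D3(BJ)/def2-SVP in the gas phase wherever nothing else is named, with each barrier counted from the minimum at the reactant end of the path.

For the climb itself, the barrier in electronic energy above the minimum at the reactant end of the path in the gas phase, always with the saddle point and the minima on both sides as optimised at B3LYP-D3(BJ)/def2-SVP, comes to 90.6 kcal/mol at B3LYP-D3(BJ)/def2-SVP, 90.7 kcal/mol at B3LYP/def2-SVP, 91.1 kcal/mol at M06-2X/def2-TZVP and 88.7 kcal/mol at ωB97M-V/def2-TZVP.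

The reaction energies get their own lines. At the level of the geometries the calculation gives a 43.6 kcal/mol reaction energy in electronic energy between the minima at the two ends of the path at B3LYP-D3(BJ)/def2-SVP in the gas phase. With the dispersion term left off we have a 43.7 kcal/mol reaction energy in electronic energy between the minima at the two ends of the path at B3LYP/def2-SVP//B3LYP-D3(BJ)/def2-SVP in the gas phase. Next on the board is a 41.3 kcal/mol reaction energy in electronic energy between the minima at the two ends of the path at M06-2X/def2-TZVP//B3LYP-D3(BJ)/def2-SVP in the gas phase. The fourth entry is a 41.4 kcal/mol reaction energy in electronic energy between the minima at the two ends of the path at ωB97M-V/def2-TZVP//B3LYP-D3(BJ)/def2-SVP in the gas phase.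

Now the shifts of the barrier, in the same order of levels. To begin, in electronic energy in the gas phase, the change from B3LYP-D3(BJ)/def2-SVP to B3LYP/def2-SVP//B3LYP-D3(BJ)/def2-SVP moves the barrier, counted from the minimum at the reactant end of the path, by 0.2 kcal/mol, which counts as about the same. Next, in electronic energy in the gas phase, the change from B3LYP-D3(BJ)/def2-SVP to M06-2X/def2-TZVP//B3LYP-D3(BJ)/def2-SVP moves the barrier, counted from the minimum at the reactant end of the path, by 0.6 kcal/mol, which counts as about the same. And finally, in electronic energy in the gas phase, the change from B3LYP-D3(BJ)/def2-SVP to ωB97M-V/def2-TZVP//B3LYP-D3(BJ)/def2-SVP lowers the barrier, counted from the minimum at the reactant end of the path, by 1.8 kcal/mol.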